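Four bonds have to change in `FC(F)[CH2:4][OH:9].Brc1ccc([N:6]=[CH2:2])cc1>>FC(F)[CH:4]=[O:9].Brc1ccc([NH:6][CH3:2])cc1`: H4-C4 and O9-H9 break, while H4-C2 and H9-N6 form. As drawn, from left to right, this step is an uncatalysed transfer of two hydrogens from an alcohol to an imine. Read from the drawing, H4 passes from C4 to C2, and H9 passes from O9 to N6. C4-O9 rises to a double bond, and C2-N6 drops to a single bond. The difluoromethyl group on C4 and the bromophenyl ring on N6 carry none of the bonds that break or form.

The saddle point of this step and the minima on both sides were optimised at B3LYP-D3(BJ)/def2-SVP, and every other level discussed here is a single point on those structures. Two questions are open. How high is the barrier at the level of the optimisation? And what does each further level give for the barrier and for the reaction energy?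

Unless something else is named, barriers are counted from the separated molecules and given in electronic energy, in the gas phase, at B3LYP-D3(BJ)/def2-SVP. For the level of the optimisation itself, the calculation arrives at a 16.0 kcal/mol barrier in electronic energy above the separated molecules at B3LYP-D3(BJ)/def2-SVP in the gas phase. Between the two sides of the step stands a reaction energy of -5.5 kcal/mol in electronic energy between the separate, relaxed molecules of the two sides at B3LYP-D3(BJ)/def2-SVP in the gas phase.

The first variation alters one part of the level's name and leaves the rest as it is. What becomes of the numbers then? On those geometries, the calculation yields a 22.2 kcal/mol barrier in electronic energy above the separated molecules at B3LYP/def2-SVP//B3LYP-D3(BJ)/def2-SVP in the gas phase. For the two sides of the step it yields a reaction energy of -5.4 kcal/mol in electronic energy between the separate, relaxed molecules of the two sides at B3LYP/def2-SVP//B3LYP-D3(BJ)/def2-SVP in the gas phase. At B3LYP-D3(BJ)/def2-SVP, in electronic energy, the D3(BJ) dispersion term lowers the barrier, counted from the separated molecules, by 6.2 kcal/mol.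

The next variation starts again from the level of the optimisation and exchanges the basis set. How far does this one change carry the barrier? The computed values are an 18.5 kcal/mol barrier in electronic energy above the separated molecules at B3LYP-D3(BJ)/6-31G(d)//B3LYP-D3(BJ)/def2-SVP in the gas phase and a reaction energy of -4.8 kcal/mol in electronic energy between the separate, relaxed molecules of the two sides at B3LYP-D3(BJ)/6-31G(d)//B3LYP-D3(BJ)/def2-SVP in the gas phase. From B3LYP-D3(BJ)/def2-SVP to B3LYP-D3(BJ)/6-31G(d)//B3LYP-D3(BJ)/def2-SVP the barrier, counted from the separated molecules, rises by 2.5 kcal/mol; both barriers are in electronic energy in the gas phase.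

Two further levels remain, and each differs from the level of the optimisation in both functional and basis set. For the first of them, the same geometries lead to a 28.8 kcal/mol barrier in electronic energy above the separated molecules at M06-2X/def2-TZVP//B3LYP-D3(BJ)/def2-SVP in the gas phase. The two sides of the step are separated by a reaction energy of -1.8 kcal/mol in electronic energy between the separate, relaxed molecules of the two sides at M06-2X/def2-TZVP//B3LYP-D3(BJ)/def2-SVP in the gas phase. From B3LYP-D3(BJ)/def2-SVP to M06-2X/def2-TZVP//B3LYP-D3(BJ)/def2-SVP the barrier, counted from the separated molecules, rises by 12.8 kcal/mol; both barriers are in electronic energy in the gas phase.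

The last of them gives, on the same geometries, a 28.3 kcal/mol barrier in electronic energy above the separated molecules at ωB97M-V/def2-TZVP//B3LYP-D3(BJ)/def2-SVP in the gas phase. For the two sides there is a reaction energy of -3.2 kcal/mol in electronic energy between the separate, relaxed molecules of the two sides at ωB97M-V/def2-TZVP//B3LYP-D3(BJ)/def2-SVP in the gas phase. From B3LYP-D3(BJ)/def2-SVP to ωB97M-V/def2-TZVP//B3LYP-D3(BJ)/def2-SVP the barrier, counted from the separated molecules, rises by 12.3 kcal/mol; both barriers are in electronic energy in the gas phase.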